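`[CH3:4][OH:1].FC[CH:7]=[O:5]>>[CH2:4]=[O:1].FC[CH2:7][OH:5]`

`[CH3:4][OH:1].COC(C[CH:7]=[O:5])OC>>[CH2:4]=[O:1].COC(C[CH2:7][OH:5])OC`

Each of the two reactions drawn here, read from left to right, is an uncatalysed transfer of two hydrogens from an alcohol to a carbonyl group.

One swap separates the two: the fluoro member has a fluorine on the methylene carbon of its aldehyde, and the dimethoxymethyl member has a dimethoxymethyl group, a carbon bearing two methoxy groups, on that same methylene carbon. This methylene carbon is bonded to C7, the aldehyde carbon, and carries no label: none of its bonds forms or breaks. The changed group therefore sits one atom away from the reacting atoms, on the neighbour of C7.

The alcohol is methanol in both members: C4 is its carbon, O1 its oxygen, H1 the hydrogen on O1, and H4 one of the three hydrogens on C4. The aldehyde brings C7 and its carbonyl oxygen O5. In both members two bonds form, H4-C7 and H1-O5, and two break, H4-C4 and O1-H1. C4-O1 rises to a double bond, and C7-O5 drops to a single bond. Methanol ends up as formaldehyde in both members. The other product is the primary alcohol made from the aldehyde, with the former H4 on C7 and the former H1 on O5, and with the fluorine or the dimethoxymethyl group in its original place on the neighbouring methylene carbon.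

A barrier means, for both members, the height above the separated molecules; no structure is optimised anew for the other kind of energy: geometries and harmonic frequencies are those of B3LYP-D3(BJ)/def2-SVP; the level and the medium stay the same throughout: B3LYP-D3(BJ)/def2-SVP, in the gas phase; no lower barrier is named where the two lie within 1.0 kcal/mol; for the free energies every molecule counts as an ideal gas at 1 atm and 298.15 K; the free energy, unlike the electronic energy, counts that two separate molecules give up free motion to reach one saddle point.

The barriers in electronic energy are 19.6 kcal/mol for the fluoro member and 18.5 kcal/mol for the dimethoxymethyl member: the two lie 1.1 kcal/mol apart, and the dimethoxymethyl member has the lower barrier.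

The fluoro member's barrier stands at 29.4 kcal/mol and the dimethoxymethyl member's at 29.2 kcal/mol in free energy; with 0.2 kcal/mol between the two, the barriers are too close to call.

Going from electronic energy to free energy, the barrier of the fluoro member moves by +9.8 kcal/mol, that of the dimethoxymethyl member by +10.7 kcal/mol; taken as the dimethoxymethyl member's barrier less the fluoro member's, the gap is -1.1 kcal/mol in electronic energy and -0.2 kcal/mol in free energy, a move of 0.9 kcal/mol.

For the 251 pairs counted in this class, which 227 reactions make up, the same change of the kind of energy moves a barrier by 9.8 kcal/mol in the median and a pair's gap by 0.5 kcal/mol, sizes without sign; eight of ten gaps move by 0.9 kcal/mol or less; among the 135 pairs with a called gap in electronic energy the order is the same in free energy for 109, the other way round for none and too close to call for 26; this pair is among those counted.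

For a further pair of this class, the gap in free energy is usually found within 0.9 kcal/mol of the gap in electronic energy; a single barrier is another matter: its median move, 9.8 kcal/mol, is at least twice the gap's, 0.5 kcal/mol; none of these numbers says how accurate the harmonic treatment is.

For this pair the gap's move is 0.9 kcal/mol: within the 0.9 kcal/mol that covers eight cases of ten; and the order that is called in electronic energy cannot be called in free energy.

How often such an estimate holds was counted on some computed cases of the class; for further cases it may hold less often.

Outside that comparison, on the same geometries, the more reliable ωB97M-V/def2-TZVP gives electronic barriers of 29.0 kcal/mol for the fluoro member and 28.8 kcal/mol for the dimethoxymethyl member.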